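Here is the step: `C(#N)c1cc(-c2nc[c:7]c(n2)OC[CH:6]=[CH2:3])ccc1OC>>C(#N)c1cc(ccc1OC)-c1nc2OC[C@H:6]([CH2:3])[c:7]2cn1`. C6-C7 forms. C3-C6 becomes single. In kind, the step is a five-membered ring closure by an aryl radical onto an allyl group.

Now the neighbours. The reactant has a six-membered ring with two nitrogens. C7 is a member of it and bears the radical. The ring carbon next to C7 carries the allyl oxygen. That oxygen is bonded to a methylene group, and that group to C6. C3 is the terminal methylene of the alkene. The ring carbon between the two nitrogens carries a phenyl ring with a methoxy group and a cyano group. In the product, C6 and C7 are bonded, and C3 bears the radical.

I mark two questions. How close are C6 and C7 at the saddle? How long is C3-C6 there? The reactant has C3-C6 of length 1.32 Å at the reactant end. At the saddle point I read a C6-C7 distance of 2.28 Å at the saddle, next to a C3-C6 distance of 1.35 Å at the saddle point. The product shows C6-C7 at 1.51 Å at the path's end and a C3-C6 distance of 1.48 Å at the product end.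

Now the energy. I fix my terms: the measure is gas-phase electronic energy, from the minimum on the reactant side. The source of both geometries and energies is the neural network potential OrbMol v2. How high is the climb? The closure has a barrier that comes to 3.0 kcal/mol. And where does the step finish? I write down a -33.8 kcal/mol reaction energy from the first minimum to the last. The path began from a single starting conformer. The potential stands in for ωB97M-V with def2-TZVPD.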